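What changes, atom by atom, when these two molecules react?

Take the reaction as drawn, `[CH2:5]=[S+:6][O-:2].FC(F)[C:4]1=[CH:7]CCC1>>FC(F)[C@@:4]12CCC[C@@H:7]1[CH2:5][S:6][O:2]2`, and read off the groups: C4 carries a difluoromethyl group, C7 beside it carries one hydrogen, and C5 on the other molecule carries two hydrogens. The step drawn here, read from left to right, is a 1,3-dipolar cycloaddition of a sulfine (a thiocarbonyl oxide) to an alkene. The ring that holds the reacting double bond sits under the dipole's middle atom, and the group on that ring's reacting carbon points away from that atom.

The left side holds two molecules. One is the sulfine, a chain of C5, S6 and O2, with a double bond from C5 to S6, a formal positive charge on S6 and a formal negative charge on O2. The other is a cyclopentene whose double bond links C4 and C7, and its other three ring atoms are methylene carbons. The right side holds one molecule with no formal charges. Two bonds form: C5-C7 links the methylene end of the sulfine to the ring carbon with the hydrogen, and O2-C4 links the oxygen to the ring carbon with the difluoromethyl group. C5-S6 drops to a single bond, and C7-C4 drops to a single bond. The product has a new ring of five atoms, C4, C7, C5, S6 and O2, fused to the carbon ring through the two carbons C4 and C7. Both of these carbons are drawn with a defined configuration.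

By reaction energy is meant the difference between the separate, relaxed molecules of the two sides; both levels are run on one set of geometries, from B3LYP-D3(BJ)/def2-SVP; all energies are electronic energies in the gas phase. At B3LYP-D3(BJ)/def2-SVP this step's reaction energy is -50.9 kcal/mol; at ωB97M-V/def2-TZVP it is -41.0 kcal/mol: a shift of +9.9 kcal/mol. Within the class, over 512 counted steps, the shift has a median of +8.1 kcal/mol, eight of ten from +6.5 kcal/mol to +9.6 kcal/mol; this step, not one of those counted, lies over that span. On a further step of the class, the reaction energy at ωB97M-V/def2-TZVP is estimated as the one at B3LYP-D3(BJ)/def2-SVP plus 8.1 kcal/mol, give or take 1.6 kcal/mol, that span's farthest reach from its median; that margin is on the change of level alone. On this step: -50.9 kcal/mol plus 8.1 kcal/mol gives -42.8 kcal/mol, against -41.0 kcal/mol at ωB97M-V/def2-TZVP; the difference, 1.8 kcal/mol, is outside the margin.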